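`Cc1n(C)n(-c2ccccc2)c(=O)[c:4]1[NH:6][C:7]([c:1]1c(N)n(-c2ccc(Cl)cc2)c(=S)[s:2]1)=[O:5]`

This molecule has a pyrazolone ring and a thiazole thione ring, joined through an amide link. The pyrazolone ring carries a methyl group on one carbon, a methyl group on the neighbouring nitrogen and a phenyl group on the next nitrogen, and its carbon C4 holds N6. The thiazole thione ring holds the amide carbon C7 at C1, an amino group on the carbon beside C1, and a chlorophenyl group on its ring nitrogen, with the chlorine at the far end of that phenyl ring. Have a look at the drawing: `Cc1n(C)n(-c2ccccc2)c(=O)[c:4]1[NH:6][C:7]([c:1]1c(N)n(-c2ccc(Cl)cc2)c(=S)[s:2]1)=[O:5]` The moving part is C7-N6, the link between the carbonyl carbon and the nitrogen that leads to the pyrazolone ring. The step is a turn around the bond from carbon to nitrogen of an N-aryl amide. Carbon C7 carries O5 and C1, N6 carries H6 and C4, and these are the atoms to follow as the bond turns. Behind energies and coordinates stands a neural network potential named OrbMol v2.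

The forecaster had the kind of step, the drawing and a short note on the start, with no number in hand. It read the start as the less favoured cis form of a secondary amide, with C4 toward the crowded thiazole side, and placed that start above the usual trans end, which shortened the climb. It saw the partial double bond weakened from both sides: the electron-rich pyrazolone ring drew somewhat on the nitrogen lone pair, and, more importantly, the amino-bearing thiazole thione fed the carbonyl through C1 and competed with the nitrogen. It judged that the amino group would keep its hydrogen bond to O5, and S2 perhaps its contact with that oxygen (a mistake, since O5 can face the amino group or S2 but not both at once), leaving the acyl side flat through the turn. Rotation, it reasoned, would break the overlap between the nitrogen lone pair and the carbonyl and strain any contact between H6 and the pyrazolone oxygen, though the pyrazolone ring could twist to soften that. Starting from the barrier of a normal secondary amide in the gas phase, it marked the figure down for the conjugation and the raised start. At the saddle it pictured a pyramidal nitrogen and a C7-N6 bond losing its double character.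

Barriers start from the starting minimum, in gas-phase electronic energy. The turn costs a barrier of 13.7 kcal/mol. One initial conformer stands behind the barrier. The guess for the barrier, 14.0 kcal/mol, was 0.3 kcal/mol too high. Now the path itself. H6 and C4 trade places: H6 is on the side of O5 at the outset, C4 at the finish. The torsion angle O5-C7-N6-H6 passes from about -10° at the outset to 57° at the top and to about -160° at the finish, and the dihedral angle O5-C7-N6-C4 moves from about -155° at the outset to -66° at the top and to about -10° at the finish. At the top H6 and C4 straddle the carbonyl plane and lean toward O5. Just one of the two ways over the top was calculated. The pyrazolone ring rides on N6 through C4. A turn about C4-N6 comes with the motion. Now the bond that turns. C7-N6 stands at 1.46 Å at the top, against 1.38 Å at the outset and 1.37 Å at the finish. For the axis at the saddle point the guess came to 1.44 Å, 0.02 Å too short. N6 carries C7, C4 and H6 all the way. The sum of the three bond angles at N6 reads about 335° at the top, against 351° at the outset and 353° at the finish. The thiazole thione ring stays joined to the carbonyl through C1. C7-C1 moves from 1.45 Å through 1.42 Å at the top to 1.45 Å, and the tilt about C7-C1, counted from flat, reads about 5° at the top, against about 5° at the outset and about 0° at the finish. Set the two ends of the path side by side. The end lies at -0.5 kcal/mol against the start, which counts as level. OrbMol v2 was trained to match ωB97M-V/def2-TZVPD.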